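The bonds that have to be broken in `N#Cc1cccc([C@:6]23O[C@H:1]([CH:5]=[CH:2]2)[C:9](C(F)(F)F)=[C:3]3C(F)(F)F)c1>>N#Cc1cccc(-[c:6]2o[cH:1][cH:5][cH:2]2)c1.FC(F)(F)[C:9]#[C:3]C(F)(F)F` are the two carbon-carbon single bonds C6-C3 and C1-C9. As drawn, from left to right, this step is a retro-Diels-Alder loss of an alkyne from a 7-oxanorbornadiene to a furan. The reactant is a bicycle built on a six-membered carbocycle bridged by one oxygen atom. The carbocycle runs through C6, C2, C5, C1, C9 and C3, and the oxygen atom spans C6 and C1. Double bonds are drawn at C2-C5 and C9-C3. C6 carries a phenyl ring with a cyano group in the meta position, and its other three bonds go to the oxygen atom, C2 and C3. C1 carries one hydrogen atom, and its other three bonds go to the oxygen atom, C5 and C9. C2 and C5 each bear one hydrogen atom, and C9 and C3 each bear a trifluoromethyl group. The product side holds two separate molecules. One is the furan, which is a five-membered ring containing one oxygen atom. Its ring atoms are C6, the oxygen atom, C1, C5 and C2, and the meta-cyanophenyl group stands on C6. In the drawing of this ring with alternating bonds, C6-C2 rises to a double bond, C5-C1 rises to a double bond, and C2-C5 drops to a single bond. The other molecule is the alkyne, in which C9-C3 is a triple bond with one trifluoromethyl group at each end. The geometries come from B3LYP-D3(BJ)/def2-SVP and stay the same at both levels; a reaction energy is the difference between the separate, relaxed molecules of the two sides; the energies are electronic, in the gas phase. This step's reaction energy reads 16.9 kcal/mol at M06-2X/def2-TZVP and 23.2 kcal/mol at ωB97M-V/def2-TZVP: the reaction energy shifts by +6.3 kcal/mol. Within the class, over 242 counted steps, the median shift is +4.5 kcal/mol, with eight of ten between +3.7 kcal/mol and +5.5 kcal/mol; this step, one of those counted, lies over that span. For a further step in this class, the reaction energy at ωB97M-V/def2-TZVP is estimated as the one at M06-2X/def2-TZVP plus 4.5 kcal/mol, with a margin of 1.0 kcal/mol, as far as that span reaches from the median; it is the shift's spread that the margin measures: how near either level comes to the true value is another matter. Applied to this step, the rule turns 16.9 kcal/mol into 21.4 kcal/mol (plus 4.5 kcal/mol); the calculation at ωB97M-V/def2-TZVP has 23.2 kcal/mol, a gap of 1.8 kcal/mol, outside the margin.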